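`C[N@+:2](c1ccco1)([CH2:7][C:9]#[CH:8])[O-:1]>>C[N:2](c1ccco1)[O:1][CH:8]=[C:9]=[CH2:7]`

`C[N@@+:2](CC#N)([CH2:7][C:9]#[CH:8])[O-:1]>>C[N:2](CC#N)[O:1][CH:8]=[C:9]=[CH2:7]`

As drawn, from left to right, either reaction is a [2,3] shift of propargylamine N-oxides to O-allenyl hydroxylamines.

The 2-furyl member and the cyanomethyl member share one reacting core. In each reactant, N2 carries a formal positive charge and is bound to O1, which carries a formal negative charge. N2 also bears a methyl group and a propargyl chain, in which the methylene carbon C7 is joined to C9, and C9 is joined by a triple bond to the terminal carbon C8. The atoms O1, N2, C7, C9 and C8 thus run in a chain with O1 and C8 at its ends. In both reactions, C8-O1 forms and C7-N2 breaks. C9-C7 rises to a double bond, and C8-C9 is drawn as a triple bond in the reactant and as a double bond in the product. The one group that differs stands directly on N2, an atom that loses a bond. In the 2-furyl member it is a ring of five atoms with one oxygen, joined to N2 through the ring carbon next to that oxygen. In the cyanomethyl member it is a methylene group carrying a cyano group. In each product, N2 is neutral and keeps O1, the methyl group and the varied group, while O1 bears the allene chain of C8, C9 and C7.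

The zero of both barriers is the reactant at its lowest located minimum; the barriers are given in electronic energy, in the gas phase; which barrier is the lower is said only for gaps over 1.0 kcal/mol; each structure is the one optimised at B3LYP-D3(BJ)/def2-SVP, whatever the level of its energy.

The 2-furyl member's barrier stands at 10.8 kcal/mol and the cyanomethyl member's at 13.8 kcal/mol at B3LYP-D3(BJ)/def2-SVP: the 2-furyl member has the lower barrier, by 3.0 kcal/mol.

The 2-furyl member comes to a barrier of 12.3 kcal/mol at B3LYP-D3(BJ)/def2-TZVP, the cyanomethyl member to one of 15.8 kcal/mol; the gap is 3.5 kcal/mol, and the lower barrier is the 2-furyl member's.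

The change from B3LYP-D3(BJ)/def2-SVP to B3LYP-D3(BJ)/def2-TZVP moves the 2-furyl member's barrier by +1.5 kcal/mol and the cyanomethyl member's by +2.0 kcal/mol; the gap, the cyanomethyl member's barrier less the 2-furyl member's, goes from +3.0 kcal/mol to +3.5 kcal/mol: a move of 0.5 kcal/mol.

With 46 pairs of 36 reactions of this class counted, a single barrier moves by a median of 1.7 kcal/mol, the gap of a pair by a median of 0.1 kcal/mol, signs left aside; eight of ten gaps stay within 0.3 kcal/mol; 18 of the pairs have a gap that is called at B3LYP-D3(BJ)/def2-SVP: at B3LYP-D3(BJ)/def2-TZVP the order is kept in 14 of these, turned round in none and too close to call in 4; the class's count takes in this pair too.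

Should a further pair of this class come up, the estimate of the gap at B3LYP-D3(BJ)/def2-TZVP is the gap at B3LYP-D3(BJ)/def2-SVP, to within 0.3 kcal/mol in eight cases of ten; the barriers themselves move at least twice as far: 1.7 kcal/mol in the median against 0.1 kcal/mol; these numbers are on the change of level alone, not on how true either level is.

This pair's own move of the gap, 0.5 kcal/mol, lies beyond the 0.3 kcal/mol that covers eight cases of ten; and the order stands: the lower barrier is the 2-furyl member's at B3LYP-D3(BJ)/def2-SVP and at B3LYP-D3(BJ)/def2-TZVP.

How often such an estimate holds was counted on some computed cases of the class; for further cases it may hold less often.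

B3LYP-D3(BJ)/def2-TZVP puts the barriers too low: on the same geometries ωB97M-V/def2-TZVP gives 21.1 kcal/mol for the 2-furyl member and 22.5 kcal/mol for the cyanomethyl member.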